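What sits on the reacting atoms, as drawn: `COC(OC)[C@:7]1(C(F)(F)F)[CH2:8][C:5](=O)[O:3]1>>COC(OC)[C:7](C(F)(F)F)=[CH2:8].O=[C:5]=[O:3]`. The step drawn here, read from left to right, is a loss of carbon dioxide from a beta-lactone ([2+2] cycloreversion to an alkene). C7 carries a trifluoromethyl group and a dimethoxymethyl group, has no hydrogen, and is the one stereocentre in the drawing. C8 is a plain methylene, with two hydrogens and no other substituent. C5 is the carbonyl carbon, with a double bond to its exocyclic oxygen and no hydrogen. O3 is the oxygen of the ester link inside the ring. The ring has four atoms, in the order C7, C8, C5, O3. Two bonds break, C8-C5 and C7-O3, and they are the opposite sides of that ring. C8-C7 rises to a double bond, which gives the alkene `[CH2:8]=[C:7](C(OC)OC)C(F)(F)F`, with C8 as its methylene end. C7 starts out bonded to three carbons and O3 and ends up bonded to three carbons alone, and the stereocentre is gone. O3-C5 rises to a double bond, which leaves C5 between two oxygens in `O=C=O`. Nothing was optimised in a solvent model: the gas-phase geometries are kept, and the energy in such a model is computed on them as they are; every barrier is taken from the reactant at its lowest located minimum; all barriers rest on electronic energies from B3LYP-D3(BJ)/def2-SVP. The barrier of this step is 41.9 kcal/mol in the gas phase, 41.8 kcal/mol in a conductor-like polarizable continuum model of toluene; that makes a shift of -0.1 kcal/mol. Looking at all 172 counted steps of this class, this change of medium moves the barrier by -2.1 kcal/mol in the median; -3.5 kcal/mol to -0.3 kcal/mol covers eight of ten steps; this step, itself counted, lies above that span. With a further step of the class in view, its barrier in the gas phase less 2.1 kcal/mol stands for the one in the conductor-like model of toluene; the margin on that is 1.8 kcal/mol, the span's greatest distance from the median; the margin is on the shift alone, not on how true the continuum model is; with 1.8 kcal/mol of margin on 2.1 kcal/mol, eight cases of ten share the sign of the shift, while its size runs from -3.5 kcal/mol to -0.3 kcal/mol. On the present step 41.9 kcal/mol less 2.1 kcal/mol comes out at 39.8 kcal/mol, beside 41.8 kcal/mol computed in the conductor-like model of toluene, so that 2.0 kcal/mol lies between the two, outside the margin; with nothing taken off the gap would be 0.1 kcal/mol: on this step the rule does worse than leaving the barrier as it is.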